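The bonds to make and break in `N#C[C:4]#[N+:9][CH-:1][C:10]1=[C:5]([CH3:3])CCCC1>>N#C/[CH:4]=[N:9]/[CH:1]=[C:10]1/CCCC[C:5]1=[CH2:3]` are H3-C4, which forms, and H3-C3, which breaks. As drawn, from left to right, this step is a [1,6] shift of hydrogen from a methyl group, cis to the dipole on the far carbon of the vinyl group, to the nitrile carbon of a C-vinyl nitrile ylide, giving a 2-azatriene. The reactant, `[CH3:3][C:5]1=[C:10]([CH-:1][N+:9]#[C:4]C#N)CCCC1`, is built on a six-membered carbon ring with one ring double bond, C5-C10. C5 carries the methyl carbon C3, which holds H3 and two other hydrogens. C10 carries C1, a carbon with one hydrogen and the formal negative charge. C1 is bonded to N9, which has the formal positive charge and a triple bond to C4. C4 bears a cyano group and no hydrogen. In the product, `[CH2:3]=[C:5]1CCCC/[C:10]1=[CH:1]/[N:9]=[CH:4]/C#N`, the formal charges are gone, and C4 bears the former H3, the cyano group and a double bond to nitrogen. C3 is now a terminal methylene carbon: C3-C5 rises to a double bond outside the ring. C10-C1 rises to a double bond, also outside the ring, and C5-C10 drops to a single bond. Gas phase, electronic energies, barriers from the reactant at its lowest located minimum; the geometries come from B3LYP-D3(BJ)/def2-SVP. At B3LYP-D3(BJ)/def2-SVP this step's barrier is 15.6 kcal/mol, at ωB97M-V/def2-TZVP 18.4 kcal/mol: a move by +2.8 kcal/mol. Over 166 steps of the class, computed alike, that change has a median of +2.8 kcal/mol; its middle eight tenths run from +2.0 kcal/mol to +3.6 kcal/mol: this step lies inside that span. For a next step of this class computed alike, add the class's median to its barrier at B3LYP-D3(BJ)/def2-SVP and allow 0.8 kcal/mol either way for the barrier at ωB97M-V/def2-TZVP: it held in eight of ten or more of these steps. If nothing is added, this step's barrier at B3LYP-D3(BJ)/def2-SVP is 2.8 kcal/mol off the one at ωB97M-V/def2-TZVP; adding the median gives 18.4 kcal/mol and leaves 0.0 kcal/mol: within the allowance. This step belongs to the 166 steps counted.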